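Bonds to track in `N#Cc1ccc([N:6]2[CH2:4][C:7]2(C#N)C#N)cc1>>N#Cc1ccc([N+:6](=[CH2:4])[C-:7](C#N)C#N)cc1`: C7-C4 breaks and N6-C4 rises to a double bond. Nothing new forms between atoms that were apart, so this is one ring coming open. Left side first: the reactant is an aziridine, a three-membered ring of one nitrogen and two carbons. N6 is the ring nitrogen, and it bears a benzene ring with a cyano group para to it. C4 is the methylene carbon, with its two hydrogens. C7 is the ring carbon holding two cyano groups, and it has no hydrogen.

Now the right side. The ring is gone, and the three labelled atoms form an open chain with N6 in the middle: C4 at one end, double-bonded to N6, and C7 at the other. N6 is drawn with a formal plus and C7 with a formal minus, so the drawn product is neutral overall. It is an azomethine ylide. Every substituent stays where it was: the aryl group on N6, both cyano groups on C7, both hydrogens on C4.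

Pushing arrows on the drawn structures: the lone pair on N6 becomes the second bond to C4, and the pair from the breaking bond stays on C7 as a lone pair. On the drawing that is one step, from closed ring to open chain. How high is the saddle point between these two structures?

No structure was relaxed in a solvent: each number there rests on single points at the gas-phase geometries and is set against the gas phase; energies are electronic, at B3LYP-D3(BJ)/def2-SVP, the barrier counted from the minimum at the reactant end of the path; 0.5 kcal/mol or less counts as about the same. The calculation finds a barrier of 25.1 kcal/mol in the gas phase for opening this ring. The conductor-like model lowers the barrier by 2.1 kcal/mol in acetonitrile and lowers it by 1.0 kcal/mol in toluene. SMD lowers the barrier by 1.9 kcal/mol in acetonitrile and lowers it by 1.2 kcal/mol in toluene. The conductor-like model and SMD lie within 0.5 kcal/mol of each other in the barrier, for each solvent. The charges are IAO charges. The labelled atoms are N6, the nitrogen with the aryl group, C4, the methylene carbon, and C7, the carbon with the two cyano groups; C7-C4 breaks and N6-C4 rises to a double bond. Signs aside, the labelled atoms bear 0.15 e less charge at the transition state than at the reactant end of the path. In every 100 steps computed alike whose labelled atoms bear over 0.10 e less charge, signs aside, at the transition state, acetonitrile in the conductor-like model lowers the barrier in 31, raises it in 33 and leaves it about the same in 36: this step belongs to the 31 with the lower barrier; in SMD acetonitrile lowers this step's barrier. This step's gas-phase barrier is better taken from ωB97M-V/def2-TZVP, which on the same geometries gives 33.4 kcal/mol.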